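The question is how high the barrier of the following step stands and from which zero it is counted: `O=c1o[cH:1][cH:8][cH:2][cH:9]1.N#C/[CH:7]=[CH:3]/Cl>>N#C[C@H:7]1[C@@H:9]2C(=O)O[C@@H:1]([CH:8]=[CH:2]2)[C@@H:3]1Cl`.

The molecule `O=c1[cH:9][cH:2][cH:8][cH:1]o1` is a six-membered ring that contains an ester group. In it, C1 is bonded to the ring oxygen and C9 to the carbonyl carbon, with C8 and C2 lying between them. In `N#C/[CH:7]=[CH:3]/Cl` the cyano group stands on C7 and the chlorine on C3, the two ends of the double bond. As drawn, from left to right, this step is a Diels-Alder reaction of a 2-pyrone with an alkene. C9-C7 and C1-C3 form in the same step. C7-C3 drops to a single bond, C9-C2 and C8-C1 drop to single bonds, and C2-C8 gains double-bond character. In the product, `N#C[C@@H:7]1[C@@H:3](Cl)[C@@H:1]2[CH:8]=[CH:2][C@H:9]1C(=O)O2`, the ester group bridges C9 and C1.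

The forecaster reasoned that the cyano group and the chlorine made the alkene a good acceptor. It reasoned that the ring would have to give up its delocalization, so the barrier should stand above that of an ordinary activated case. The forecaster expected the exchange of double bonds for new single bonds to release energy, but it thought the lost delocalization and the new bicyclic framework would take back part of that.

The setting, unless another is named: electronic energy, ωB97M-V/def2-TZVP//B3LYP-D3(BJ)/def2-SVP, the gas phase, with a barrier measured from the separated molecules. The calculation finds a barrier that comes to 23.0 kcal/mol in electronic energy above the separated molecules at ωB97M-V/def2-TZVP//B3LYP-D3(BJ)/def2-SVP in the gas phase. On the height of the climb, the blind forecast of 25.0 kcal/mol for the barrier in electronic energy above the separated molecules at ωB97M-V/def2-TZVP//B3LYP-D3(BJ)/def2-SVP in the gas phase turned out 2.0 kcal/mol too high, which counts as a hit.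

The two partners can also lie together in a complex, and that minimum is a second starting point. From it the path has a barrier that comes to 28.5 kcal/mol in electronic energy above the complex of the two partners at ωB97M-V/def2-TZVP//B3LYP-D3(BJ)/def2-SVP in the gas phase. Counted from the complex of the two partners the barrier in electronic energy at B3LYP-D3(BJ)/def2-SVP in the gas phase is 7.1 kcal/mol higher than counted from the separated molecules. One caution: in a basis of this size each partner borrows the other's basis functions once the two are close, which lowers the complex and the transition state by a few kcal/mol against the separated molecules (basis-set superposition).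

The next question concerns the method, with the geometries kept. Level after level on the same structures (the saddle point and the minima on both sides, from B3LYP-D3(BJ)/def2-SVP), the barrier in electronic energy above the separated molecules in the gas phase reads 19.0 kcal/mol at B3LYP-D3(BJ)/def2-SVP, 23.1 kcal/mol at M06-2X/def2-TZVP, 22.6 kcal/mol at ωB97X-D/def2-SVP and 23.0 kcal/mol at ωB97M-V/def2-TZVP. The shifts against the geometry's own level come next. With B3LYP-D3(BJ)/def2-SVP as the reference, M06-2X/def2-TZVP//B3LYP-D3(BJ)/def2-SVP gives a barrier, counted from the separated molecules, that is 4.1 kcal/mol higher, in electronic energy in the gas phase. Beside it, with B3LYP-D3(BJ)/def2-SVP as the reference, ωB97X-D/def2-SVP//B3LYP-D3(BJ)/def2-SVP gives a barrier, counted from the separated molecules, that is 3.6 kcal/mol higher, in electronic energy in the gas phase.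

Where the step leads remains. The path ends with a reaction energy of -22.3 kcal/mol in electronic energy between the minima at the two ends of the path at ωB97M-V/def2-TZVP//B3LYP-D3(BJ)/def2-SVP in the gas phase. The calculation also returns a reaction energy of -14.7 kcal/mol in electronic energy between the minima at the two ends of the path at B3LYP-D3(BJ)/def2-SVP in the gas phase. The step then delivers a reaction energy of -27.8 kcal/mol in electronic energy between the separate, relaxed molecules of the two sides at ωB97M-V/def2-TZVP//B3LYP-D3(BJ)/def2-SVP in the gas phase. The blind forecast of -20.0 kcal/mol for the reaction energy in electronic energy between the separate, relaxed molecules of the two sides at ωB97M-V/def2-TZVP//B3LYP-D3(BJ)/def2-SVP in the gas phase turned out 7.8 kcal/mol too high.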